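Two starting structures. `C[C@]1(CC#N)[NH:6][CH2:8]1`. `C=[C:7](/[CH:3]=[CH:1]\C)[NH2:5]`. I take them in turn and read each one atom by atom.

The first reaction starts from a ring. I count its members: three, two carbons and one nitrogen. One ring carbon bears no hydrogen at all. It is a stereocentre, and it holds a methyl group and a methylene arm that ends in a cyano group. The other ring carbon is C8. It is a methylene, and H8 is one of its two hydrogens. The ring nitrogen is N6, with one hydrogen of its own. N6 and C8 are direct neighbours in the ring. I count the bonds to hydrogen: three in the methyl group, two in the side arm, two on C8, one on N6. Eight.

Where does it go? `C[C@]1(CC#N)[NH2+:6][CH-:8]1`. H8 has changed its partner. C8-H8 breaks. N6-H8 forms. Nothing else in the skeleton is redrawn: the ring stays closed, and the methyl group and the cyano arm stay where they were. N6 now holds two hydrogens and a positive formal charge. C8 keeps one hydrogen and takes a negative formal charge. The two charges sit on atoms that are bonded to each other, and the molecule stays neutral overall.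

The second reaction starts from an open chain. I find no ring anywhere. C7 is the branching carbon: a double bond to a terminal methylene, a single bond to the amino nitrogen N5, a single bond to C3. C3 bears one hydrogen and is drawn with a double bond to C1. C1 bears one hydrogen and a methyl group. The methyl group and C7 stand cis across that double bond in the drawing. N5 has two hydrogens. Again I count the bonds to hydrogen: two on the terminal methylene, two on N5, one on C3, one on C1, three in the methyl group. Nine.

Its end point is `C=[C:7]1[CH-:3][C@@H:1](C)[NH2+:5]1`. N5-C1 forms, and the chain closes on itself. C3-C1 drops to a single bond. The new ring has four members, one nitrogen and three carbons. The methylene on C7 remains outside the ring, doubly bonded as at the start. N5 keeps both hydrogens, has four bonds and bears a positive formal charge. C3 keeps its hydrogen and bears a negative formal charge. C1 is now a stereocentre. Every hydrogen stays on the atom where it started. N5 and C3 are not bonded to each other; C1 links them on one side of the ring and C7 on the other.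

Now I put the two drawings next to each other. Both begin with one neutral molecule. Both end with a nitrogen that holds two hydrogens and a positive charge, and with a carbon that holds one hydrogen and a negative charge. In both, the nitrogen is the atom that makes the new bond. The new partner of the nitrogen is a hydrogen in the first reaction and a carbon in the second reaction. The first reaction has its ring from the start and keeps it; the second reaction builds its ring. The first reaction carries a cyano group; the second reaction carries two carbon-carbon double bonds at the start and one at the end. The charges are on neighbours in the first reaction and across the ring in the second reaction. I note all of it and single out nothing.

Reading the two lists of bonds side by side, one or more of the bonds that form or break in the first reaction end at a hydrogen atom, in the second reaction none does; both start from one molecule and end as one.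

All barriers here stand at ωB97M-V/def2-TZVP on geometries from B3LYP-D3(BJ)/def2-SVP in the gas phase; each barrier is counted from the minimum at the reactant end of the path. Zero-point and thermal terms come from a frequency calculation at B3LYP-D3(BJ)/def2-SVP, at 298.15 K. From electronic energy to free energy, the first reaction's barrier in kcal/mol reads 67.0 (electronic energy), 63.4 (zero-point energy added), 63.4 (enthalpy), 63.4 (free energy, harmonic, 1 atm), 63.4 (free energy, low modes after Grimme, 1 M). From electronic energy to free energy, the second reaction's barrier in kcal/mol reads 69.4 (electronic energy), 67.4 (zero-point energy added), 66.9 (enthalpy), 68.1 (free energy, harmonic, 1 atm), 68.0 (free energy, low modes after Grimme, 1 M). Moving the standard state from 1 atm to 1 M leaves both free-energy barriers as they are: in each reaction one species goes in and one saddle point comes out. What is left of the last step once the standard state is set aside, about 0.0 in the first reaction and about -0.2 kcal/mol in the second, is the low modes' treatment after Grimme.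

Hydrogen shift against ring closure: in electronic energy the second reaction's barrier is the higher by 2.4 kcal/mol, in free energy (low modes after Grimme, 1 M) by 4.6 kcal/mol: the gap has grown by 2.2 kcal/mol. For the migrating hydrogen and for the closing chain, adding zero-point energy moves the first reaction's barrier by -3.6 and the second reaction's by -2.0 kcal/mol: the first reaction's step is the lower by 1.6 kcal/mol. Among the bonds to hydrogen that I counted off the drawings, above 2,500 cm-1 the first reaction has eight modes in the reactant and seven at the saddle point, the second nine and nine; in both the first count equals the number of bonds to hydrogen atoms. Stretches to hydrogen on one side, everything else on the other: of the two zero-point steps the modes above 2,500 cm-1 give -4.6 in the first reaction and -0.6 kcal/mol in the second, 4.0 kcal/mol apart, the lower in the first reaction; all other modes together give +1.0 in the first and -1.4 kcal/mol in the second. With the hydrogen shift placed next to the ring closure, as in 79 of 100 pairs of this kind, the reaction with a hydrogen among the atoms whose bonds form or break has the lower zero-point step. In the first reaction the bond to hydrogen that is being broken has lost its stiff stretch at the saddle point: that motion has become the way over the barrier; half a quantum of a stretch near 3,000 cm-1, some 4 kcal/mol, is no longer there to be paid. Placed among its own kind, the first reaction's zero-point step, -3.6 kcal/mol, lies between the first and the last tenth of the 624 reactions from one molecule, where a hydrogen goes from carbon to nitrogen: median -3.9, first and last tenth -4.9 and -3.1 kcal/mol. And for the closure between nitrogen and carbon, -2.0 kcal/mol is the second reaction's zero-point step; the 5,257 reactions from one molecule with no hydrogen among the atoms whose bonds form or break have a median of -1.9, with the first tenth at -3.3 and the last at -0.8 kcal/mol: it lies between the two tenths.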